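What the forecaster had to work with: the structures, the bonds that change, the level, the medium and what was asked. What it lacked: any number from the calculation, which means no length, no bond order and no energy. These notes keep the two apart, with the forecast told from its own side and the computed values after it.

Here is the step as drawn: `FC(F)(F)[C:4](=[O:9])[O:3][CH2:7][CH2:6]CCl>>FC(F)(F)[C:4]([OH:9])=[O:3].ClC[CH:6]=[CH2:7]`.

As drawn, from left to right, this step is an ester pyrolysis (syn elimination of an acid from a carboxylic or carbonic ester).

Reading the left side from the carbonyl end: C4 carries the trifluoromethyl group, the carbonyl oxygen O9 and the ester oxygen O3. O3 is joined to the methylene carbon C7, C7 is joined to C6, and C6 bears H6 and the chloromethyl group. On the right side the former H6 sits on O9, and the chloromethyl group hangs on C6 of the new alkene. Two bonds break, H6-C6 and C7-O3, and one forms, H6-O9. Beyond those, C6-C7 rises to a double bond, O3-C4 rises to a double bond, and C4-O9 drops to a single bond.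

The forecaster pictured a concerted passage through a six-membered cycle, with O9 reaching for H6 and C7 letting go of O3. The forecaster thought that no ions or radicals would form, and that the barrier would hang on how well the cycle could stretch the carbon-oxygen bond and shift the hydrogen. It reasoned that the trifluoromethyl group would make the ester oxygen a better leaving group and would make O9 a weaker base. It judged the first effect to outweigh the second, so that the barrier should sit below that of a plain acetate. The forecaster judged the chloromethyl group to be a minor perturbation. It reasoned that entropy should help little, since the cycle would already be built into one molecule. It expected C7-O3 to be stretched well past its equilibrium length, and it expected H6-O9 to be still fairly long. It concluded that the transition state should be central. The forecaster also guessed a figure for the free-energy barrier.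

Now the calculation, beginning with the path itself. The path runs in one stage.

Take the carbon-oxygen bond that has to give way: the path opens with a C7-O3 distance of 1.45 Å at the reactant end of the path, and the saddle point has a C7-O3 distance of 2.04 Å at the transition state. The forecast of 2.05 Å for C7-O3 came out 0.01 Å too long, which counts as a hit.

Over on the oxygen that receives the hydrogen, the product end has an H6-O9 distance of 0.99 Å at the product end of the path, and the saddle point has an H6-O9 distance of 1.31 Å at the transition state. The forecast of 1.28 Å for H6-O9 came out 0.03 Å too short, which counts as a hit.

The carbon that gives up the hydrogen completes the set, with an H6-C6 distance of 1.10 Å at the reactant end of the path and then an H6-C6 distance of 1.33 Å at the transition state.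

Next question: how far has each bond come? By bond order is meant the Wiberg bond order in the IAO basis, by charge the IAO charge, at B3LYP-D3(BJ)/def2-SVP. The saddle point carries an H6-O9 bond order of 0.36 at the transition state, an H6-C6 bond order of 0.45 and a C7-O3 bond order of 0.33. The bond order of C7-O3 at the transition state, 0.33, is smaller than that of H6-C6, 0.45. The remaining ring bonds stand at a C6-C7 bond order of 1.36 at the transition state, an O3-C4 bond order of 1.51 and a C4-O9 bond order of 1.43.

Charges, taken at the two points: the calculation pairs 0.14 e on H6 at the reactant end of the path with 0.28 e on H6 at the transition state. For the ester oxygen the pair is -0.32 e on O3 at the reactant end of the path with -0.44 e on O3 at the transition state.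

Back to the bonds, now as shares of their whole change. H6-O9 has made 47% of its change in bond order, H6-C6 has made 54% of its change in bond order, and C7-O3 has made 63% of its change in bond order. On average the three forming and breaking bonds stand at 54% of their change in bond order, and the calculation has a synchronicity of 0.92 at the transition state. The blind forecast that the transition state would be central holds: this is a central transition state.

That leaves the energy. Unless something else is named, an energy here is a free energy (low modes after Grimme, 1 atm) at ωB97M-V/def2-TZVP on geometries from B3LYP-D3(BJ)/def2-SVP in the gas phase, and a barrier is counted from the reactant at its lowest located minimum. Between the two sides of the step the calculation has a 3.2 kcal/mol reaction energy in free energy (low modes after Grimme, 1 atm) between the separate, relaxed molecules of the two sides at ωB97M-V/def2-TZVP//B3LYP-D3(BJ)/def2-SVP in the gas phase.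

Then the climb to the saddle point. Keeping the structures of the saddle point and of the minima on both sides as B3LYP-D3(BJ)/def2-SVP gave them, the barrier in free energy (low modes after Grimme, 1 atm) above the reactant at its lowest located minimum in the gas phase is 42.1 kcal/mol at B3LYP-D3(BJ)/def2-SVP, 48.5 kcal/mol at M06-2X/def2-TZVP, 46.8 kcal/mol at ωB97X-D/def2-SVP, 45.5 kcal/mol at ωB97X-D/def2-TZVP and 45.7 kcal/mol at ωB97M-V/def2-TZVP. The blind forecast of 41.0 kcal/mol for the barrier in free energy (low modes after Grimme, 1 atm) above the reactant at its lowest located minimum at ωB97M-V/def2-TZVP//B3LYP-D3(BJ)/def2-SVP in the gas phase came out 4.7 kcal/mol too low.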